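The reactant side shows a four-membered lactam ring: an amide nitrogen, a carbonyl carbon and two ring carbons, each of which carries a methyl group.

`C[C@@H]1[C@H]([CH3:4])[C:3](=O)[NH:2]1>>C[C@H]([C@H]1[C:3](=O)[CH2:4]1)[NH2:2]`

The product side shows a cyclopropanone that carries an aminoethyl side chain. Two bonds form, C3-C4 and N2-H4; two bonds break, C4-H4 and N2-C3. The four reacting atoms make a ring of four at the transition state.

Bond by bond, the Wiberg order (IAO basis, at B3LYP-D3(BJ)/def2-SVP) at the reactant end of the path, then at the transition state, then at the product end: C3-C4 0.00, 0.16, 0.98; N2-H4 0.00, 0.67, 0.93; C4-H4 0.96, 0.19, 0.00; N2-C3 1.19, 0.70, 0.00.

C4-H4 is a carbon-hydrogen bond of the methyl group on the ring carbon next to the carbonyl, and C3-C4 is the bond that closes the three-membered ring onto the carbonyl carbon. In the calculation, among the bonds that form or break the one furthest along at the transition state is C4-H4, which breaks, at 81% of its change in bond order; the one least far along is C3-C4, which forms, at 16%.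

Atom by atom, the IAO charge, at B3LYP-D3(BJ)/def2-SVP, in e at the reactant end of the path, the transition state, the product end: C4 -0.38, -0.68, -0.35; H4 0.13, 0.28, 0.23; N2 -0.36, -0.34, -0.56; C3 0.43, 0.47, 0.39.

C4 is the methyl carbon of the reactant side and a ring methylene of the cyclopropanone on the product side. The computed charges show that at the transition state C4 is more negative than at the reactant end of the path, by 0.30 e, and than at the product end, by 0.33 e.

H4 starts as a methyl hydrogen on C4 and ends on the amine nitrogen N2. For this atom, the largest shift toward positive charge among the named atoms on the way to the transition state is H4's: 0.15 e.

Signs left aside, there is more charge on the named atoms at the transition state than at the reactant end of the path or at the product end.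

Reactant end of the path, transition state, product end: in that order, the sum of the Wiberg orders of the changing bonds that end at one atom: C4 (C3-C4 and C4-H4): 0.96, 0.35, 0.98, the transition state's the lowest of the three; H4 (N2-H4 and C4-H4): 0.96, 0.86, 0.93, the transition state's neither the lowest nor the highest of the three by as much as 0.10.

Lowest at the transition state, by 0.10 or more against both ends, in 95, neither lowest nor highest by that much in 5, highest in 0: that is how the sum of the orders of an atom's changing bonds stands in every 100 named atoms, in the steps computed for this set as this one was, that have two or more such bonds and are more negative at the transition state than at either end of the path; C4 is among the 95 with the lowest sum at the transition state.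

For this passage from lactam ring to cyclopropanone, with H4 carried across to the nitrogen, the calculation gives a barrier of 89.1 kcal/mol in electronic energy above the minimum at the reactant end of the path at ωB97M-V/def2-TZVP//B3LYP-D3(BJ)/def2-SVP in the gas phase.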